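What has to happen in `CS[C:8](=[S:1])[O:4][c:5]1ccccc1COC(C)=O>>CS[C:8]([S:1][c:5]1ccccc1COC(C)=O)=[O:4]`, and how far does the barrier of that step depend on the kind of calculation?

Start with the bonds: C5-S1 has to form and C5-O4 has to break. As drawn, from left to right, this step is a 1,3 shift of an aryl group from oxygen to sulfur in O-aryl thiono compounds. Now let us take the reactant slowly, beginning at the atoms that react. C5 is a carbon of a benzene ring, and it has two ring carbons and O4 as its neighbours. O4 links C5 to C8, the carbon of the thiono group. C8 has three neighbours: O4 through a single bond, S1 through a double bond, and the sulfur of a methylsulfanyl group through a single bond. S1 is a terminal atom, bonded to C8 alone. O4 and S1 are the two ends of a short chain through C8, and C5 stands on the O4 end. One of the ring carbons next to C5 bears an acetoxymethyl group, the one substituent on the ring besides O4. Its methylene carbon is joined to the ester oxygen of the acetate. In the product, C5 bears S1, O4-C8 rises to a double bond, and C8-S1 drops to a single bond. C8 now carries O4 as a carbonyl oxygen, with S1 and the methylsulfanyl sulfur as its two sulfur neighbours.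

Electronic energies in the gas phase, barriers from the reactant at its lowest located minimum; both levels on geometries from B3LYP-D3(BJ)/def2-SVP. This step's barrier reads 42.5 kcal/mol at B3LYP/def2-SVP and 41.9 kcal/mol at B3LYP-D3(BJ)/def2-SVP, a move by -0.6 kcal/mol. The moves of 253 steps computed alike in its class have the median -0.2 kcal/mol; eight of ten moves range from -0.5 kcal/mol to +0.3 kcal/mol: this step lies under the lower end of that span. The class's median move, -0.2 kcal/mol, is slight, and the allowance is what counts; what carries over to a next step computed alike is the barrier at B3LYP/def2-SVP plus the class's median, with an allowance of 0.5 kcal/mol, as an estimate of the barrier at B3LYP-D3(BJ)/def2-SVP: in eight of ten cases or more a counted step stayed within the allowance. With no median added, this step's two barriers, 42.5 kcal/mol and 41.9 kcal/mol, are 0.6 kcal/mol apart; the sum comes to 42.3 kcal/mol with the median, 0.4 kcal/mol away: within the allowance; the allowance is the greater distance from the median to an end of the span, so a step past the end nearer the median may still lie within it. This step is one of the 253 steps counted.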